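Which bonds have to be made and broken in `C[Si](C)(C)CC[CH:3]=[O+:4][BH3-:8]>>C[Si](C)(C)CC[CH2:3][O:4][BH2:8]`? H8-C3 forms and B8-H8 breaks, as H8 passes from B8 to C3.

As drawn, from left to right, this step is a hydride shift from boron to carbon in the Lewis adduct of a borane and a carbonyl compound.

What is each molecule? On the left stands the adduct of borane with an aldehyde, whose chain of two methylene groups ends at a silicon carrying three methyl groups. On the right stands an alkoxyborane, in which C3 has become a third methylene group of that chain and O4 links it to B8.

What sits at the reacting atoms? On the left, C3 carries one hydrogen and the chain, O4 bears a formal positive charge, and B8 bears a formal negative charge and carries H8 and two further hydrogens. On the right, C3 carries the former H8 and a second hydrogen, C3-O4 drops to a single bond, and O4 and B8 are formally uncharged, with two hydrogens on B8.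

Each reaction energy is taken between the reactant and the product, each at its lowest located minimum; the energies are electronic, in the gas phase; only the level of the energy changes: the geometries are those of B3LYP-D3(BJ)/def2-SVP.

The reaction energy of this step is -38.8 kcal/mol at M06-2X/def2-TZVP, -36.6 kcal/mol at ωB97M-V/def2-TZVP: the reaction energy shifts by +2.2 kcal/mol.

For this class (253 counted steps), the shift has its median at +2.2 kcal/mol; +1.8 kcal/mol to +2.6 kcal/mol holds eight of ten; this step is among those counted and lies inside that span.

For a further step of this class, add 2.2 kcal/mol to the value at M06-2X/def2-TZVP, and the result estimates its reaction energy at ωB97M-V/def2-TZVP, usually to within 0.4 kcal/mol, that span's farthest reach from its median; what the margin covers is the shift's spread among the counted steps, not the error of either level.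

On this step -38.8 kcal/mol plus 2.2 kcal/mol gives -36.6 kcal/mol, which is the value computed at ωB97M-V/def2-TZVP to the tenth.

How often such an estimate holds was counted on some computed cases of the class; for further cases it may hold less often.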